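Good morning, everyone; here is today's case, drawn from left to right: `CC(C)OC[C:6](C)=[O+:2][BH-:7](C)C>>CC(C)OC[C@H:6](C)[O:2][B:7](C)C`.

The bonds to make and break come straight off that drawing: H7-C6 forms and B7-H7 breaks. The step drawn here, read from left to right, is a hydride shift from boron to carbon in the Lewis adduct of a borane and a carbonyl compound. Now go through the left-hand side with me, atom by atom. You see B7 carrying two methyl groups and H7, and it bears a formal minus charge. O2 is joined to B7 and bears a formal plus charge. C6 is joined to O2 by a double bond, and it also carries a methyl group and a methylene group, whose ether oxygen leads on to an isopropyl group.

Now go to the right-hand side. B7 and O2 carry no formal charge there. The former H7 stands on C6, B7 keeps its two methyl groups and O2, and C6-O2 drops to a single bond. C6 now carries four different groups, so you have a stereocentre, and the drawing gives it one definite configuration. The isopropyl ether part is drawn alike on both sides.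

Two conventions for you to write down. Energies are given in electronic energy at B3LYP-D3(BJ)/def2-SVP in the gas phase and a barrier is counted from the minimum at the reactant end of the path, unless something else is named. Bond orders are Wiberg bond orders in the IAO basis and charges are IAO charges.

Now to the step itself. How high is the barrier for moving H7 from B7 to C6? The calculation gives a 13.3 kcal/mol barrier in electronic energy above the minimum at the reactant end of the path at B3LYP-D3(BJ)/def2-SVP in the gas phase. Beside it stands a 12.2 kcal/mol barrier in electronic energy above the minimum at the reactant end of the path at ωB97M-V/def2-TZVP//B3LYP-D3(BJ)/def2-SVP in the gas phase. Where on the way does the transition state lie? The transition state is reached at 13% of the stretch of the path in which the bonds change. And how far have the forming and breaking bonds changed at that point? At the transition state the two forming and breaking bonds stand, on average, at 11% of their change in bond order; under 40% counts as early and over 60% as late, so it is early; the per cent of the stretch measures something else, the place on the way. The path has a single stage.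

Now put your finger on H7 and watch its distances to C6 and B7. 25% into the stretch of the path in which the bonds change, the electronic energy at B3LYP-D3(BJ)/def2-SVP in the gas phase stands at 12.4 kcal/mol above the minimum at the reactant end of the path; H7-C6 is 1.78 Å long (bond order 0.17), B7-H7 is 1.29 Å long (0.70). Move on along the path and keep your finger on H7, C6 and B7. 99% into that stretch the energy stands at -20.4 kcal/mol; H7-C6 is 1.12 Å long (bond order 0.87), B7-H7 is 2.00 Å long (0.04).

From the point at 99% of that stretch the energy has 19.9 kcal/mol yet to fall to the minimum at the product end of the path. In the step as a whole you have a -40.3 kcal/mol reaction energy in electronic energy between the minima at the two ends of the path at B3LYP-D3(BJ)/def2-SVP in the gas phase.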